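Begin at the reactant end of the path, before any bond has started to change, and look at the step as drawn: `FC(F)(F)C[C:6](CC(F)(F)F)=[O+:5][O-:2].[OH2:3]>>FC(F)(F)C[C:6](CC(F)(F)F)([O:5][OH:2])[OH:3]`. On the left you have two molecules, `[O-][O+]=C(CC(F)(F)F)CC(F)(F)F` and water, `O`. As drawn, from left to right, this step is a gas-phase addition of the O-H bond of a single water or alcohol molecule across a carbonyl oxide.

What do you see in the first molecule? Follow the chain of three heavy atoms: C6, O5 and O2. A double bond joins C6 to O5. O5, the middle atom of the chain, carries a formal positive charge. O2, at the end of the chain, carries a formal negative charge and is bonded to O5 alone.

What sits on C6? Two identical arms, and each arm is a methylene group bearing a trifluoromethyl group. C6 itself carries no hydrogen, so its three neighbours are the two methylene carbons and O5. The methylene carbons stand right next to the reacting carbon, and the trifluoromethyl carbons stand one atom beyond them. Count the fluorines and you reach six, three at the end of each arm.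

And the second molecule? Water brings O3 and two hydrogens, and one of those hydrogens is named H3.

Now read across the arrow to the product, `[OH:2][O:5][C:6]([OH:3])(CC(F)(F)F)CC(F)(F)F`. Which bonds have to change? Two bonds form and one breaks. C6-O3 forms, so the water oxygen ends up on the carbon. O3-H3 breaks, and O2-H3 forms, so H3 moves from the water oxygen to the end of the chain. C6-O5 drops to a single bond, and the formal charges on O5 and O2 are gone.

What about the other hydrogen of the water? It stays on O3, which leaves a hydroxyl group on C6. O5 stays joined to O2, and with the former H3 on O2 that chain is now a hydroperoxy group on the same carbon. C6 therefore has four neighbours in the product: the two methylene carbons, O3 and O5. The two arms leave the step just as they entered it.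

Counted from the complex of the two partners, the energies are electronic, at B3LYP-D3(BJ)/def2-SVP in the gas phase; how far a bond has come is measured by the share made of its change in Wiberg bond order from end to end of the path. This step's barrier is 6.6 kcal/mol and its reaction energy -34.4 kcal/mol. The saddle point in numbers: C6-O3 2.01 Å (bond order 0.35), O2-H3 1.48 Å (bond order 0.27) and O3-H3 1.07 Å (bond order 0.62). At the saddle point the three forming and breaking bonds have come 26% of their way on the mean; its class, 79 steps computed alike, has a median of 27%, with eight of ten from 20% to 32%: this step lies inside that span. These steps split at their median reaction energy, -31.0 kcal/mol: the more downhill half has its saddle points at a median of 23%, the other half at 29%: in this class the bonds have come less far at the saddle points of the more downhill steps; this step is of the more downhill half. From class to class: of the 167 classes computed alike, the third whose median reaction energies are the most downhill (-107.9 kcal/mol to -35.0 kcal/mol) has its classes' saddle points at a median of 26%, the middle third 39%, the third at the uphill end (-7.8 kcal/mol to +38.4 kcal/mol) 51%; this step's class, at -31.0 kcal/mol, is of the middle third; for related steps textbooks know this direction, the more downhill the earlier the saddle point, as the Hammond postulate. A next step of this step's class has 7 points to allow for around the class's median: eight of ten or more of its steps keep within that; less far the more downhill that next step is.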